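The step in question is `N(S(NCCCc1ccccc1)(=O)=O)[C@H:3]1C(OCC1)=O.c1c2c(C([N:4]([O:7])C2=O)=O)ccc1>>c1(ccccc1)CCCNS(=O)(=O)N[C:3]1C(=O)OCC1.c12C([N:4]([OH:7])C(c2cccc1)=O)=O`. At first sight the forecaster reasoned that the oxygen of the phthalimide oxyl would take H3 from C3. The forecaster saw the structures, the bonds that change, the method and what was asked, but no number.

C3 is a carbon of the five-membered lactone ring. It stands next to the lactone carbonyl and carries the nitrogen that bears the sulfonyl group. The radical at C3 was expected to gain from both neighbours: the nitrogen lone pair would donate into the centre, and the lactone carbonyl would accept from it. The sulfonyl group should reduce that donation somewhat. The five-membered ring should let the radical centre flatten and overlap with the carbonyl at small cost. The forecaster judged the C3-H3 bond a little weaker than the new H3-O7 bond, and it expected a mildly exothermic step. The forecaster argued that polar assistance would be only moderate because the electrophilic oxygen would meet a carbon with a carbonyl and a deactivated nitrogen, and that this would offset part of the gain from the weak bond. Tightening the transfer mode and losing low-frequency entropy should add to the barrier in free energy. From these points the forecaster inferred its value for the barrier. A mildly exothermic step should have a nearly symmetric transition state, slightly early. The forecaster reasoned that the C3-H3 bond would stretch moderately, and that H3-O7 would be the shorter of the two, since oxygen-hydrogen bonds would be inherently shorter.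

This is a hydrogen atom transfer to the phthalimide N-oxyl radical.

In what follows, gas-phase free energy (Grimme's treatment of low modes, at 298 K and 1 atm) is meant, counted from the partners' complex.

The source of both geometries and energies is a neural network potential, OrbMol v2. The potential imitates ωB97M-V with def2-TZVPD. A small network trained on similar steps at the potential's target DFT level corrected the electronic energies.

For the transfer of H3 the calculation shows a barrier that comes to 21.7 kcal/mol. The blind guess of 13.0 kcal/mol for the barrier lay 8.7 kcal/mol too low. The start is one located arrangement of the partners, in one conformer, which need not be the lowest.

The geometries come next. The neighbouring bond in the phthalimide oxyl comes with N4-O7 at 1.25 Å at the reactant end, an N4-O7 distance of 1.32 Å at the saddle point and an N4-O7 distance of 1.36 Å at the end of the path. At C3 the optimised structures have a C3-H3 length of 1.09 Å at the path's reactant end and a C3-H3 distance of 1.31 Å in the transition structure. The forecast of 1.28 Å for C3-H3 lay 0.03 Å too short. On the oxygen side the structures give H3-O7 measuring 0.98 Å at the product end of the path and an H3-O7 distance of 1.25 Å at the saddle. The guess of 1.23 Å for H3-O7 was 0.02 Å too short. The drawing leaves out a hydrogen bond from the former H3 to a sulfonyl oxygen (three bonds from C3), present at the end. The correction enters the electronic energy only, and the thermal terms are the potential's own.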